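How high is the barrier for this step, `[CH2:3]([NH:2]c1ccccc1-c1nc2ccc[nH]c-2n1)CC.c1cc2c(C(=O)[N:9]([O:8])C2=O)cc1>>c1cc2-c(nc(n2)-c2ccccc2[NH:2][CH:3]CC)[nH]c1.O=C1[N:9]([OH:8])C(=O)c2ccccc12`, and how long are the bonds to H3 in the transition state?

Let us begin where somebody would begin who sees only these structures. The forecaster pictured an electrophilic oxygen radical at work on C3, and it thought that the spin should land on C3 beside the lone pair of N2.

The drawing shows a hydrogen atom transfer to the phthalimide N-oxyl radical.

Now read the drawing with me. In the reactants, C3 carries H3, an ethyl group and N2, and N2 sits on a benzene ring. On the other partner, O8 is attached to N9, the nitrogen of a five-membered imide ring. C3-H3 breaks and H3-O8 forms. In the product, the former H3 is bonded to O8, and C3 keeps N2 and the ethyl group.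

Next comes the energy question, taken one argument at a time. The forecaster expected a balanced step: a carbon-hydrogen bond next to an amine nitrogen should be fairly weak, and the new oxygen-hydrogen bond should be modest too. It expected charge transfer from the electron-rich amine to the electron-poor oxyl to help the transition state. The forecaster reasoned that delocalisation of the N2 lone pair into the aryl ring should limit that help, and that an internal contact between the hydrogen on N2 and the neighbouring imidazole-type nitrogen should limit it as well. The alkyl chain on C3 should add a little stabilisation to the radical. Stacking and polar contacts should hold the two partners together before the transfer, and the forecaster thought that losing part of that binding should raise the barrier. The forecaster concluded with one figure for the barrier.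

The geometry came from the same balance. The forecaster expected a roughly central transition state. It reasoned that C3-H3 should be stretched and that H3-O8 should be slightly shorter than C3-H3, since bonds from hydrogen to oxygen should be intrinsically shorter than those to carbon.

With that reasoning laid out, we can turn to the numbers.

Gas-phase electronic energy is meant, counted from the complex of both partners.

Both geometries and energies were taken from OrbMol v2 (a neural network potential). The potential stands in for ωB97M-V/def2-TZVPD. A small network trained on related steps at the potential's target DFT level corrected each electronic energy.

You asked about the height, so we take that up at once. Here the computation yields a barrier of 22.1 kcal/mol. The blind forecast of 11.0 kcal/mol for the barrier turned out 11.1 kcal/mol too low. A single arrangement and conformer of the partners was followed, and a lower one is not ruled out.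

The step as a whole comes with an energy change of 8.7 kcal/mol between the path's two minima, with the products together as one complex. At this level, and between these minima, the step is more uphill than the balanced one the forecaster expected.

Now for the structures. Beside the carbon that gives up its hydrogen, the optimised geometries have a C3-N2 separation of 1.46 Å in the path's first minimum, a C3-N2 distance of 1.40 Å at the transition state and a C3-N2 distance of 1.37 Å in the path's last minimum. On the oxyl side stand an N9-O8 distance of 1.25 Å at the path's start, an N9-O8 distance of 1.32 Å at the saddle point and an N9-O8 distance of 1.36 Å at the product end of the path.

That brings us to the bonds you asked about. For the bond that breaks, the computed structures have a C3-H3 distance of 1.09 Å at the reactant end and a C3-H3 distance of 1.26 Å at the saddle point. The forecast of 1.29 Å for C3-H3 ended up 0.03 Å too long.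

For the bond that forms, the computation gives H3-O8 at 0.98 Å at the end of the path and an H3-O8 distance of 1.34 Å at the transition state. The guess of 1.21 Å for H3-O8 came out 0.13 Å too short. Zero-point energy is left out of the electronic energies, and a hydrogen moves in this step. A hydrogen bond that is not drawn joins a hydrogen on nitrogen that stays on its atom to a ring nitrogen (four bonds from N2) at all three points.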